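How far does the barrier of this step differ from one level of theory to another?

Let us begin with the drawing, `CO[C:4]1=[CH:2]C[CH:3]=[CH:1]1.FC(F)[CH:7]=[O:8]>>CO[C:4]1=[CH:1][C@@H:3]2C[C@H:2]1[C@H:7](C(F)F)[O:8]2`, and look at what sits on the reacting atoms. The five-membered ring of the left-hand molecule holds the diene C2=C4-C1=C3, and a methylene carbon links its two ends, C2 and C3. A methoxy group sits on C4, an inner carbon of the diene and the direct neighbour of C2. The other end, C3, carries only hydrogen. In the partner, C7 is double-bonded to O8 and bears the difluoromethyl group. Two bonds form, C2-C7 and C3-O8. C4-C1 rises to a double bond, and C2-C4, C1-C3 and C7-O8 each drop to a single bond.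

The step drawn here, read from left to right, is a hetero-Diels-Alder reaction of a diene with a heterodienophile.

At the saddle point the reacting atoms form a ring of six atoms, and the transition state is endo, with difluoromethyl as the reference group. This saddle point and the minima on both sides were optimised at B3LYP-D3(BJ)/def2-SVP, and each further level here is a single point on those geometries.

So two questions stand open: how high is the barrier at the geometry's own level, and what does each further level give?

Unless something else is named, barriers are counted from the separated molecules and given in electronic energy, in the gas phase, at B3LYP-D3(BJ)/def2-SVP. The calculation gives a barrier of 4.0 kcal/mol above the separated molecules, in electronic energy at B3LYP-D3(BJ)/def2-SVP in the gas phase. For the whole step it finds a -19.3 kcal/mol reaction energy between the separate, relaxed molecules of the two sides, in electronic energy at B3LYP-D3(BJ)/def2-SVP in the gas phase.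

Now take the same functional with another basis set, B3LYP-D3(BJ)/def2-TZVP. On those geometries the step shows a barrier of 9.2 kcal/mol above the separated molecules, in electronic energy at B3LYP-D3(BJ)/def2-TZVP//B3LYP-D3(BJ)/def2-SVP in the gas phase. Its value for the whole step is a -12.0 kcal/mol reaction energy between the separate, relaxed molecules of the two sides, in electronic energy at B3LYP-D3(BJ)/def2-TZVP//B3LYP-D3(BJ)/def2-SVP in the gas phase. From B3LYP-D3(BJ)/def2-SVP to B3LYP-D3(BJ)/def2-TZVP//B3LYP-D3(BJ)/def2-SVP the barrier, counted from the separated molecules, rises by 5.2 kcal/mol; both barriers are in electronic energy in the gas phase.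

What of B3LYP/6-31G(d), the next name in the series? On the same geometries the calculation yields a barrier of 10.6 kcal/mol above the separated molecules, in electronic energy at B3LYP/6-31G(d)//B3LYP-D3(BJ)/def2-SVP in the gas phase, and the whole step comes out as a -13.0 kcal/mol reaction energy between the separate, relaxed molecules of the two sides, in electronic energy at B3LYP/6-31G(d)//B3LYP-D3(BJ)/def2-SVP in the gas phase. From B3LYP-D3(BJ)/def2-SVP to B3LYP/6-31G(d)//B3LYP-D3(BJ)/def2-SVP the barrier, counted from the separated molecules, rises by 6.6 kcal/mol; both barriers are in electronic energy in the gas phase.

And with a different functional, ωB97M-V/def2-TZVP? The calculation arrives at a barrier of 9.4 kcal/mol above the separated molecules, in electronic energy at ωB97M-V/def2-TZVP//B3LYP-D3(BJ)/def2-SVP in the gas phase, beside a -20.7 kcal/mol reaction energy between the separate, relaxed molecules of the two sides, in electronic energy at ωB97M-V/def2-TZVP//B3LYP-D3(BJ)/def2-SVP in the gas phase. From B3LYP-D3(BJ)/def2-SVP to ωB97M-V/def2-TZVP//B3LYP-D3(BJ)/def2-SVP the barrier, counted from the separated molecules, rises by 5.4 kcal/mol; both barriers are in electronic energy in the gas phase.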